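A: Begin at the reactant end of the path, where the five-membered ring is closed: `C[n:6]1[n:9][n:1][c:8](-c2ccc(-c3ccc([N+](=O)[O-])cc3)o2)[n:2]1`. Its atoms run N6, N9, N1, C8, N2 and back to N6.

B: What is attached to that ring?

A: N6 carries the methyl group. C8 carries a furan ring, and the furan ring in turn carries a nitrophenyl group. N9, N1 and N2 carry no substituent.

B: And the step itself?

A: Drawn with its labels, the step is `C[n:6]1[n:9][n:1][c:8](-c2ccc(-c3ccc([N+](=O)[O-])cc3)o2)[n:2]1>>C[N-:6][N+:2]#[C:8]c1ccc(-c2ccc([N+](=O)[O-])cc2)o1.[N:9]#[N:1]`.

A: The step drawn here, read from left to right, is a loss of dinitrogen from a 2,5-disubstituted tetrazole to a nitrile imine.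

B: Which bonds have to go?

A: Two bonds break, C8-N1 and N6-N9. In the ring they are separated by N9-N1 on one side and by C8-N2 and N2-N6 on the other. Cutting those two bonds takes the neighbours N9 and N1 out of the ring as one unit, dinitrogen, `N#N`.

B: What remains of the ring?

A: An open chain of three atoms, C8, N2 and N6, in `C[N-:6][N+:2]#[C:8]c1ccc(-c2ccc([N+](=O)[O-])cc2)o1`. The methyl group and the furan ring stay on it, at N6 and C8. As drawn, C8 and N2 share a triple bond, N2 bears a formal positive charge and N6 a formal negative charge.

B: Those are the structures. What is the reference for the numbers?

A: Barriers are counted from the minimum at the reactant end of the path; unless something else is named they are given in electronic energy, in the gas phase, at B3LYP-D3(BJ)/def2-SVP. The bond orders are of Wiberg's kind, in the IAO basis.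

B: What do C8-N1 and N6-N9 show on the way up?

A: In the calculation, at 26% of the stretch of the path in which the bonds change the electronic energy at B3LYP-D3(BJ)/def2-SVP in the gas phase is 30.3 kcal/mol above the minimum at the reactant end of the path, with C8-N1 at 1.42 Å (bond order 1.10), N6-N9 at 1.83 Å (0.74).

B: How high is the barrier for this ring to give up N9 and N1?

A: The calculation gives a barrier in electronic energy above the minimum at the reactant end of the path at B3LYP-D3(BJ)/def2-SVP in the gas phase that comes to 44.0 kcal/mol. Beside it stands a barrier in electronic energy above the minimum at the reactant end of the path at ωB97M-V/def2-TZVP//B3LYP-D3(BJ)/def2-SVP in the gas phase that comes to 52.2 kcal/mol.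

B: Where does the transition state lie?

A: On the computed path, the transition state comes at 55% of the stretch of the path in which the bonds change.

B: How far have the bond changes come there?

A: Judged by how far the bond changes have come at the transition state, 67% on average (under 40% early, over 60% late), the transition state is late; the per cent of the stretch says where it lies on the way, which is another measure. The path runs in one stage.

B: And the two breaking bonds, C8-N1 and N6-N9, at that saddle point?

A: In the optimised structure, at 55% of the stretch of the path in which the bonds change the electronic energy at B3LYP-D3(BJ)/def2-SVP in the gas phase is 44.0 kcal/mol above the minimum at the reactant end of the path, with C8-N1 at 1.81 Å (bond order 0.52), N6-N9 at 2.13 Å (0.35). The point at 55% of that stretch is not the path's end: its energy stands 21.9 kcal/mol above the minimum at the product end of the path. The whole step carries a 22.1 kcal/mol reaction energy in electronic energy between the minima at the two ends of the path at B3LYP-D3(BJ)/def2-SVP in the gas phase.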